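In `COC(=O)C[C:1]#[N+:4][N-:5][C:8](C1CC1)=[O:6]>>COC(=O)C[c:1]1[n:4][n:5][c:8](C2CC2)[o:6]1` one bond has to be made, C1-O6, and none has to be broken outright. C1 carries a methylene group with the ester group on it, and C8 carries the cyclopropyl group and the oxygen O6. Between them stand N4, with a formal positive charge, and N5, with a formal negative charge. Closing C1-O6 gives a five-membered ring of C1, N4, N5, C8 and O6. In the drawing, C8-O6 drops to a single bond and N5-C8 gains double-bond character, and C1-N4, drawn triple in the reactant, becomes a ring bond.

As drawn, from left to right, this step is a ring closure of an N-acyl nitrile imine to a 1,3,4-oxadiazole.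

What does it take to reach the saddle point of this closure, and where does the step end? The saddle point and the minima on both sides were optimised at B3LYP-D3(BJ)/def2-SVP. The setting, unless another is named: electronic energy, B3LYP-D3(BJ)/def2-SVP, the gas phase, with a barrier measured from the reactant at its lowest located minimum. For the saddle point the calculation finds a barrier that comes to 7.5 kcal/mol above the reactant at its lowest located minimum, in electronic energy at B3LYP-D3(BJ)/def2-SVP in the gas phase. Between the two ends of the step stands a -32.0 kcal/mol reaction energy between the reactant and the product, each at its lowest located minimum, in electronic energy at B3LYP-D3(BJ)/def2-SVP in the gas phase.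

How much of these two numbers belongs to the level? From here on the structures stay as they are.

What does B3LYP-D3(BJ)/def2-TZVP give for this saddle point? On those geometries the calculation brings a barrier that comes to 7.1 kcal/mol above the reactant at its lowest located minimum, in electronic energy at B3LYP-D3(BJ)/def2-TZVP//B3LYP-D3(BJ)/def2-SVP in the gas phase. For the ends of the step it brings a -31.7 kcal/mol reaction energy between the reactant and the product, each at its lowest located minimum, in electronic energy at B3LYP-D3(BJ)/def2-TZVP//B3LYP-D3(BJ)/def2-SVP in the gas phase. Going from B3LYP-D3(BJ)/def2-SVP to B3LYP-D3(BJ)/def2-TZVP//B3LYP-D3(BJ)/def2-SVP, in electronic energy in the gas phase, moves the barrier, counted from the reactant at its lowest located minimum, by 0.4 kcal/mol: the two values count as about the same.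

Now PBE0-D3(BJ)/def2-TZVP, on the structures of the closure as they stand. On the same geometries it yields a barrier that comes to 7.1 kcal/mol above the reactant at its lowest located minimum, in electronic energy at PBE0-D3(BJ)/def2-TZVP//B3LYP-D3(BJ)/def2-SVP in the gas phase. The two ends of the step are separated by a -37.3 kcal/mol reaction energy between the reactant and the product, each at its lowest located minimum, in electronic energy at PBE0-D3(BJ)/def2-TZVP//B3LYP-D3(BJ)/def2-SVP in the gas phase. Going from B3LYP-D3(BJ)/def2-SVP to PBE0-D3(BJ)/def2-TZVP//B3LYP-D3(BJ)/def2-SVP, in electronic energy in the gas phase, moves the barrier, counted from the reactant at its lowest located minimum, by 0.4 kcal/mol: the two values count as about the same.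

And ωB97X-D/def2-SVP? Here the saddle point has a barrier that comes to 7.7 kcal/mol above the reactant at its lowest located minimum, in electronic energy at ωB97X-D/def2-SVP//B3LYP-D3(BJ)/def2-SVP in the gas phase. The product stands against the reactant with a -37.7 kcal/mol reaction energy between the reactant and the product, each at its lowest located minimum, in electronic energy at ωB97X-D/def2-SVP//B3LYP-D3(BJ)/def2-SVP in the gas phase. Going from B3LYP-D3(BJ)/def2-SVP to ωB97X-D/def2-SVP//B3LYP-D3(BJ)/def2-SVP, in electronic energy in the gas phase, moves the barrier, counted from the reactant at its lowest located minimum, by 0.2 kcal/mol: the two values count as about the same.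

Two levels remain, with one functional name and two basis sets. What does M06-2X/6-31G(d) give? The calculation arrives at a barrier that comes to 8.1 kcal/mol above the reactant at its lowest located minimum, in electronic energy at M06-2X/6-31G(d)//B3LYP-D3(BJ)/def2-SVP in the gas phase. The step as a whole comes with a -41.3 kcal/mol reaction energy between the reactant and the product, each at its lowest located minimum, in electronic energy at M06-2X/6-31G(d)//B3LYP-D3(BJ)/def2-SVP in the gas phase. Going from B3LYP-D3(BJ)/def2-SVP to M06-2X/6-31G(d)//B3LYP-D3(BJ)/def2-SVP, in electronic energy in the gas phase, moves the barrier, counted from the reactant at its lowest located minimum, by 0.6 kcal/mol: the two values count as about the same.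

That leaves M06-2X/6-311+G(d,p). What stands there for the saddle point and for the product? On those geometries the calculation yields a barrier that comes to 8.5 kcal/mol above the reactant at its lowest located minimum, in electronic energy at M06-2X/6-311+G(d,p)//B3LYP-D3(BJ)/def2-SVP in the gas phase. For the ends of the step there is a -37.9 kcal/mol reaction energy between the reactant and the product, each at its lowest located minimum, in electronic energy at M06-2X/6-311+G(d,p)//B3LYP-D3(BJ)/def2-SVP in the gas phase. Going from B3LYP-D3(BJ)/def2-SVP to M06-2X/6-311+G(d,p)//B3LYP-D3(BJ)/def2-SVP, in electronic energy in the gas phase, moves the barrier, counted from the reactant at its lowest located minimum, by 1.0 kcal/mol: the two values count as about the same.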